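Bonds to break in `C[C@]1(CO)C[C@H:4]2[CH:3]=[CH:2][C@@H:5]1[C:6](=O)[O:9]2>>O=[C:6]=[O:9].C[C@]1(CO)C[CH:4]=[CH:3][CH:2]=[CH:5]1`: C5-C6 and C4-O9. The step drawn here, read from left to right, is a retro-Diels-Alder loss of carbon dioxide from the bicyclic adduct of a 2-pyrone and an alkene. The reactant `C[C@]1(CO)C[C@H:4]2[CH:3]=[CH:2][C@@H:5]1[C:6](=O)[O:9]2` is a bicycle with bridgeheads C4 and C5, joined by three bridges of two atoms each. One bridge is the double bond between C2 and C3, with C2 on C5 and C3 on C4. Another is the cyclic ester: C6 sits on C5 and carries a carbonyl oxygen, and O9 sits on C4. The remaining bridge is a pair of unlabelled carbons: a methylene on C4, and on C5 a carbon bearing a methyl and a hydroxymethyl group. C4 and C5 each carry one hydrogen as well. The product side has two molecules. One is `O=[C:6]=[O:9]`, made of C6, O9 and the carbonyl oxygen, and here C6-O9 rises to a double bond. The other is `C[C@@]1(CO)[CH:5]=[CH:2][CH:3]=[CH:4]C1`, a six-membered ring with two double bonds. Its ring holds C4, C3, C2 and C5 in a row: C5-C2 rises to a double bond, C3-C4 rises to a double bond, and C2-C3 drops to a single bond. No pair of atoms is newly bonded: each new double bond stands between atoms already joined in the reactant. Electronic energies in the gas phase are used throughout; reaction energies are differences between the separate, relaxed molecules of the two sides; the two levels differ in how the energy is computed, not in the structures: the geometries are those of B3LYP-D3(BJ)/def2-SVP. This step's reaction energy is -10.5 kcal/mol at B3LYP/def2-SVP and -3.8 kcal/mol at B3LYP-D3(BJ)/def2-SVP: a shift of +6.7 kcal/mol. Among the 384 steps counted for this class, the shift has its median at +6.2 kcal/mol; +5.5 kcal/mol to +7.2 kcal/mol holds eight of ten; this step is among those counted and lies inside that span. For a further step in this class, the estimate of the reaction energy at B3LYP-D3(BJ)/def2-SVP is the value at B3LYP/def2-SVP plus 6.2 kcal/mol, allowing 1.0 kcal/mol (how far that span reaches from its median); the margin tells how well the one level can stand in for the other in this class, not how accurate either is. This step by the rule: -10.5 kcal/mol plus 6.2 kcal/mol comes to -4.3 kcal/mol; the calculation at B3LYP-D3(BJ)/def2-SVP has -3.8 kcal/mol, 0.5 kcal/mol away, inside the margin.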